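Given the reaction `c1(ccc(cc1)-c1cc2c(OC(=C([C@H]2CC(=O)OCC#C)C(=O)OC[C:8]#[CH:9])N)cc1)NC.c1cc(ccc1[N:7]=[N+:6]=[N-:3])OC>>c1(NC)ccc(cc1)-c1ccc2c(c1)[C@@H](C(=C(N)O2)C(OC[c:8]1[n:7](-c2ccc(cc2)OC)[n:6][n:3][cH:9]1)=O)CC(OCC#C)=O`, the forecaster judged the triple bond to be unactivated in the direct sense. Read left to right, the step is a cycloaddition of an azide to a terminal alkyne that gives the 1,5-triazole.

The substrate carries two propargyl esters. One sits on a side chain of the six-membered oxygen ring, and the other sits directly on the ring's carbon-carbon double bond. The second of these reacts as drawn, and the first comes through unchanged. C8 carries the methylene group of the reacting arm, and C9 carries a hydrogen. In the azide, N7 carries the anisyl ring and N3 is the terminal nitrogen. The new bonds are C9-N3 and C8-N7. In the product, C8, C9, N3, N6 and N7 make up the triazole ring, and the anisyl ring stands on N7.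

The forecaster had the structures, the bonds that change, the method and what was asked, but no number. The forecaster reasoned that a methylene group between the ester oxygen and the triple bond should leave only a mild inductive pull. The forecaster expected the methoxy group to help only slightly. The forecaster argued that azide and alkyne should both have to bend substantially before much bonding could appear. The forecaster thought that placing the aryl group next to the propargylic methylene should push the barrier up a little. The forecaster expected both new bonds to be long at the transition state. The forecaster reasoned that N3 should meet the unsubstituted carbon C9 freely, so C9-N3 should be the more advanced bond. The forecaster argued that C8-N7 should be the less advanced bond because it joins the two substituted centres, with the aryl group pressing on the methylene.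

Behind the energies and structures stands OrbMol v2, which is a neural network potential. The potential stands in for ωB97M-V with def2-TZVPD. A small network trained on like steps at the potential's target DFT level corrected both geometries and energies. Numbers mean gas-phase electronic energy, counted from the complex of both partners.

For this pair the calculation returns a barrier of 22.5 kcal/mol, and the blind guess of 22.0 kcal/mol for the barrier ended up 0.5 kcal/mol too low. The whole step comes with a reaction energy of -68.4 kcal/mol from one end of the path to the other. The triazole in the optimised product has a C9-N3 length of 1.36 Å at the end of the path, with C8-N7 at 1.36 Å at the product end. The start is one located arrangement of the partners, in one conformer, which need not be the lowest.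

Now the saddle point itself. Wiberg bond orders and charges come from GFN2-xTB. The two new bonds show a C9-N3 bond order of 0.31 at the saddle and a C8-N7 bond order of 0.23. The alkyne carbons show a C8-C9 bond order of 2.57. The azide chain shows an N7-N6 bond order of 1.45, with an N6-N3 bond order of 2.04.

Next come the distances. The bond at the terminal carbon has C9-N3 measuring 2.07 Å at the saddle. The guess of 2.05 Å for C9-N3 came out 0.02 Å too short. The bond at the substituted carbon has a C8-N7 length of 2.19 Å at the transition state; the forecast of 2.25 Å for C8-N7 proved 0.06 Å too long.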